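In `C[S@@:9]([CH2:7][C:6](Cl)=[CH2:5])=[N:1]C(=O)c1cc(F)cc(F)c1>>C[S:9][N:1](C(=O)c1cc(F)cc(F)c1)[CH2:5][C:6](Cl)=[CH2:7]`, C5-N1 forms and C7-S9 breaks. S9 is bound to C7 and to N1, and C7, C6 and C5 make up the allyl unit with the chlorine on C6. The drawn double bond changes place within that unit: C5-C6 drops to a single bond and C6-C7 rises to a double bond, while outside the unit N1-S9 drops to a single bond. The methyl group stays on S9, the chlorine stays on C6, and the acyl group with its difluorophenyl ring stays on N1. S9 is drawn as a stereocentre in the reactant; in the product it bears the methyl group and N1.

The step drawn here, read from left to right, is a [2,3] rearrangement of an allyl sulfilimine to an N-allyl sulfenamide.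

What remains open can be put as questions. How high is the saddle point between these two structures? How far does that number differ from level to level? The saddle point and the minima on both sides were optimised at B3LYP-D3(BJ)/def2-SVP, and each remaining level is a single point on those geometries.

What barrier belongs to the level of the optimisation itself? Energies are given in electronic energy at B3LYP-D3(BJ)/def2-SVP in the gas phase and a barrier is counted from the reactant at its lowest located minimum, unless something else is named. This step has a barrier of 15.6 kcal/mol at B3LYP-D3(BJ)/def2-SVP in the gas phase, in electronic energy, above the reactant at its lowest located minimum.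

What do the single points give for the barrier? The first of them brings a barrier of 22.3 kcal/mol at M06-2X/6-311+G(d,p)//B3LYP-D3(BJ)/def2-SVP in the gas phase, in electronic energy, above the reactant at its lowest located minimum. The next level has a barrier of 19.1 kcal/mol at PBE0-D3(BJ)/def2-SVP//B3LYP-D3(BJ)/def2-SVP in the gas phase, in electronic energy, above the reactant at its lowest located minimum. Two levels remain, which share a functional and differ in the basis set. One of this pair comes to a barrier of 22.1 kcal/mol at ωB97X-D/def2-SVP//B3LYP-D3(BJ)/def2-SVP in the gas phase, in electronic energy, above the reactant at its lowest located minimum. The other comes to a barrier of 23.1 kcal/mol at ωB97X-D/6-311+G(d,p)//B3LYP-D3(BJ)/def2-SVP in the gas phase, in electronic energy, above the reactant at its lowest located minimum.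

Where does the product lie at each level? Now the reaction energies, in the same order of levels. The optimisation level itself has a -21.7 kcal/mol reaction energy at B3LYP-D3(BJ)/def2-SVP in the gas phase, in electronic energy, between the reactant and the product, each at its lowest located minimum. The first single point brings a -20.0 kcal/mol reaction energy at M06-2X/6-311+G(d,p)//B3LYP-D3(BJ)/def2-SVP in the gas phase, in electronic energy, between the reactant and the product, each at its lowest located minimum. The next level has a -21.5 kcal/mol reaction energy at PBE0-D3(BJ)/def2-SVP//B3LYP-D3(BJ)/def2-SVP in the gas phase, in electronic energy, between the reactant and the product, each at its lowest located minimum. One of the remaining pair comes to a -23.9 kcal/mol reaction energy at ωB97X-D/def2-SVP//B3LYP-D3(BJ)/def2-SVP in the gas phase, in electronic energy, between the reactant and the product, each at its lowest located minimum. The other comes to a -19.8 kcal/mol reaction energy at ωB97X-D/6-311+G(d,p)//B3LYP-D3(BJ)/def2-SVP in the gas phase, in electronic energy, between the reactant and the product, each at its lowest located minimum.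

How large is each barrier's difference from the barrier at the level of the optimisation? The levels keep their order here as well. With B3LYP-D3(BJ)/def2-SVP as the reference, M06-2X/6-311+G(d,p)//B3LYP-D3(BJ)/def2-SVP gives a barrier, counted from the reactant at its lowest located minimum, that is 6.7 kcal/mol higher, in electronic energy in the gas phase. The next level stands as follows: with B3LYP-D3(BJ)/def2-SVP as the reference, PBE0-D3(BJ)/def2-SVP//B3LYP-D3(BJ)/def2-SVP gives a barrier, counted from the reactant at its lowest located minimum, that is 3.5 kcal/mol higher, in electronic energy in the gas phase. Then comes the pair that shares a functional. With B3LYP-D3(BJ)/def2-SVP as the reference, ωB97X-D/def2-SVP//B3LYP-D3(BJ)/def2-SVP gives a barrier, counted from the reactant at its lowest located minimum, that is 6.5 kcal/mol higher, in electronic energy in the gas phase. For the last level of the pair, with B3LYP-D3(BJ)/def2-SVP as the reference, ωB97X-D/6-311+G(d,p)//B3LYP-D3(BJ)/def2-SVP gives a barrier, counted from the reactant at its lowest located minimum, that is 7.5 kcal/mol higher, in electronic energy in the gas phase.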